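How high is the barrier of the step `C/[CH:4]=[C:2](/C)[NH:5][CH:8](N)[CH3:1]>>C[CH:4](/[C:2](C)=[NH+:5]/[CH-:8]N)[CH3:1]` in two kinds of calculation, and what do I allow for on a next step of its sort?

The bond to be made is C1-C4 and the bond to be broken is C8-C1. The bonds that change in this step: a carbon-carbon bond forms, a carbon-carbon bond breaks, a carbon-nitrogen single bond becomes a double bond and a carbon-carbon double bond becomes a single bond; the members of its class, steps that start from one molecule, drawn from a public data set and recomputed here, share this pattern. The class takes in which changing bonds share an atom and leaves out all else in a structure; in size the members go up to 9 non-hydrogen atoms.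

Let us read the drawing slowly. The reactant is one open-chain molecule with no ring and no formal charge. Its carbon-carbon double bond joins C2 and C4. C4 bears one hydrogen and a methyl group. C2 bears a methyl group and N5, a nitrogen with one hydrogen that links C2 to C8. C8 bears one hydrogen, an amino group and the methyl carbon C1. The atoms C4, C2, N5 and C8 make up a chain, and C1 starts on one end of that chain and ends on the other.

In the product, C1-C4 is the new bond, and C4 now bears two methyl groups and one hydrogen. C2-C4 drops to a single bond. N5 now has a double bond to C2 and a positive formal charge. C8, now free of C1, bears a negative formal charge.

The geometries come from B3LYP-D3(BJ)/def2-SVP; the barriers, electronic energies in the gas phase, count from the minimum at the reactant end of the path. The barrier of this step: 96.1 kcal/mol at M06-2X/def2-TZVP; 96.2 kcal/mol at ωB97M-V/def2-TZVP; the move, +0.1 kcal/mol. Over 38 steps of the class, computed alike, that change has a median of +0.4 kcal/mol; its middle eight tenths run from -1.2 kcal/mol to +1.5 kcal/mol: this step lies inside that span. In the median the class hardly moves, by +0.4 kcal/mol: what matters is the allowance; the barrier at ωB97M-V/def2-TZVP of a next step computed alike is estimated by its barrier at M06-2X/def2-TZVP with the class's median added, give or take 1.6 kcal/mol: in the class itself that held for eight of ten or more of the steps. Taken as it is, this step's barrier at M06-2X/def2-TZVP misses the one at ωB97M-V/def2-TZVP by 0.1 kcal/mol; with the median added it reads 96.5 kcal/mol and misses by 0.3 kcal/mol: within the allowance; for this one step adding the median widens the miss. This step belongs to the 38 steps counted.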